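`C/[N:9]=[C:4](\C(F)(F)F)[O:7][c:3]1ccc([N+](=O)[O-])cc1>>C[N:9]([C:4](C(F)(F)F)=[O:7])[c:3]1ccc([N+](=O)[O-])cc1`

`CC(=O)Oc1cc[c:3]([O:7]/[C:4](C(F)(F)F)=[N:9]/C)cc1>>CC(=O)Oc1cc[c:3]([N:9](C)[C:4](C(F)(F)F)=[O:7])cc1`

As drawn, from left to right, either reaction is a Chapman rearrangement.

The nitro member and the acetoxy member share one core. Carbon C4 carries a trifluoromethyl group and is double-bonded to N9, which holds a methyl group. C4 is also singly bonded to O7, and O7 is bonded to C3 of a benzene ring. Each starting molecule is therefore an aryl imidate, with the ring on oxygen. The same four atoms react in both: C3-N9 forms and C3-O7 breaks, so the ring carbon C3 trades its oxygen for a nitrogen. O7-C4 rises to a double bond and C4-N9 drops to a single bond.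

The one change is a single group on the ring. The nitro member has a nitro group there, bonded to the ring through its nitrogen. The acetoxy member has an acetoxy group, bonded to the ring through its oxygen, with the acetyl part beyond that oxygen. In both, the group sits para to C3, on the ring carbon straight across from it, three ring bonds away from the atom that swaps partners.

Each product is a tertiary amide: N9 carries the methyl group, the ring and C4, and O7 is now the carbonyl oxygen on C4.

Both members' barriers are counted from the reactant at its lowest located minimum; the barriers are given in electronic energy, in the gas phase; no lower barrier is named where the two lie within 1.0 kcal/mol; the energies at both levels rest on the geometries optimised at B3LYP-D3(BJ)/def2-SVP.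

The nitro member's barrier stands at 40.5 kcal/mol and the acetoxy member's at 44.2 kcal/mol at B3LYP-D3(BJ)/def2-SVP; the nitro member's is the lower by 3.7 kcal/mol.

At ωB97M-V/def2-TZVP the barrier is 39.7 kcal/mol for the nitro member and 44.1 kcal/mol for the acetoxy member; the gap is 4.4 kcal/mol, and the lower barrier is the nitro member's.

From B3LYP-D3(BJ)/def2-SVP to ωB97M-V/def2-TZVP the nitro member's barrier moves by -0.8 kcal/mol and the acetoxy member's by -0.1 kcal/mol: the gap (the acetoxy member's barrier less the nitro member's) goes from +3.7 kcal/mol to +4.4 kcal/mol and so moves by 0.7 kcal/mol.

Among 178 counted pairs that 132 reactions of the class form, the sizes of the moves have these medians: 0.5 kcal/mol for a barrier, 0.5 kcal/mol for a gap; for eight of ten gaps the move is 1.0 kcal/mol or less; of the 99 pairs whose gap is called at B3LYP-D3(BJ)/def2-SVP, the order at ωB97M-V/def2-TZVP is the same in 79, the reverse in none and too close to call in 20; the count takes in this pair too.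

Turning to a further pair of the class, the gap at B3LYP-D3(BJ)/def2-SVP stands for the gap at ωB97M-V/def2-TZVP, give or take 1.0 kcal/mol in eight cases of ten; a barrier by itself moves by 0.5 kcal/mol in the median, no further than a gap (0.5 kcal/mol); what is counted is what the change of level does to a pair's gap, not the error of either level.

With 0.7 kcal/mol, the move of this pair's gap lies within the allowance of 1.0 kcal/mol; the pair's order holds: the nitro member has the lower barrier at B3LYP-D3(BJ)/def2-SVP and at ωB97M-V/def2-TZVP.

How often such an estimate holds was counted on some computed cases of the class; for further cases it may hold less often.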